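I start with the drawing: `CC(C)[S:3][O:9][CH2:8][C:1]#[C:2]c1ccco1>>CC(C)[S@@:3](=[O:9])[C:2](c1ccco1)=[C:1]=[CH2:8]`. On the left, S3 carries an isopropyl group and is bonded to O9. O9 is bonded to the methylene carbon C8. C8 is bonded to C1, C1 is triple-bonded to C2, and C2 carries the furan ring.

On the right, S3 keeps its isopropyl group, is doubly bonded to O9 and is bonded to C2. C2 keeps the furan ring, and C2, C1 and C8 make up the allene. So C2-S3 forms and C8-O9 breaks. C1-C8 rises to a double bond. O9-S3 rises to a double bond. C2-C1 is drawn triple on the left and double on the right.

The step drawn here, read from left to right, is a [2,3]-sigmatropic rearrangement of a propargylic sulfenate to an allenyl sulfoxide.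

At the saddle point, S3, O9, C8, C1 and C2 form a ring of five atoms. Now I have my questions. How high is the barrier to this saddle point? How far does that barrier differ from level to level? Where do the two ends of the path stand relative to each other?

I fix the ground before any energy. The saddle point and the minima on both sides were optimised at one level, and each other level is a single point on those geometries. Here the level is B3LYP-D3(BJ)/def2-SVP in the gas phase, energies are told in electronic energy and a barrier is measured from the minimum at the reactant end of the path, save where something else is named.

I take the shifts before the barriers themselves. In electronic energy in the gas phase, the change from B3LYP-D3(BJ)/def2-SVP to PBE0-D3(BJ)/def2-TZVP//B3LYP-D3(BJ)/def2-SVP lowers the barrier, counted from the minimum at the reactant end of the path, by 5.5 kcal/mol. Next I go to the remaining level. In electronic energy in the gas phase, the change from B3LYP-D3(BJ)/def2-SVP to ωB97X-D/6-311+G(d,p)//B3LYP-D3(BJ)/def2-SVP raises the barrier, counted from the minimum at the reactant end of the path, by 2.4 kcal/mol.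

Now the barriers, in the same order, with the geometry's own level at the head. With the saddle point and the minima on both sides kept as optimised at B3LYP-D3(BJ)/def2-SVP, the barrier in electronic energy above the minimum at the reactant end of the path in the gas phase comes to 21.1 kcal/mol at B3LYP-D3(BJ)/def2-SVP, 15.6 kcal/mol at PBE0-D3(BJ)/def2-TZVP and 23.5 kcal/mol at ωB97X-D/6-311+G(d,p).

That leaves the two ends of the path. The left end is the sulfenate with its C8-O9 bond, and the right end is the allene with its C2-S3 bond. How do these two minima stand? The calculation has a 6.1 kcal/mol reaction energy between the minima at the two ends of the path, in electronic energy at B3LYP-D3(BJ)/def2-SVP in the gas phase. I move to the next level and find a -5.6 kcal/mol reaction energy between the minima at the two ends of the path, in electronic energy at PBE0-D3(BJ)/def2-TZVP//B3LYP-D3(BJ)/def2-SVP in the gas phase. The remaining level carries a 5.1 kcal/mol reaction energy between the minima at the two ends of the path, in electronic energy at ωB97X-D/6-311+G(d,p)//B3LYP-D3(BJ)/def2-SVP in the gas phase. Outside that comparison, ωB97M-V/def2-TZVP, which benchmarks usually find more accurate, gives this step a barrier of 20.1 kcal/mol and a reaction energy of -2.1 kcal/mol on the same geometries. Whether the step is uphill or downhill therefore depends on the level. By experiment this kind of rearrangement runs downhill, even where a calculation makes it uphill: in solution, propargylic sulfenates as a rule turn wholly into the allenyl sulfoxides.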